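Here is the step on our board: `C(NC(c1ccc(cc1)-c1sc(/C=C2/N(C(NC2=O)=S)[C:7](=[O:4])[O:3][C:2](C)(C)[CH3:9])cc1)=O)CO>>C[C:2](C)=[CH2:9].[OH:4][C:7](=[O:3])N1C(NC(=O)/C1=C\c1sc(cc1)-c1ccc(cc1)C(NCCO)=O)=S`. Let us begin with what sits around the reacting atoms. C2 is a quaternary carbon: it carries two methyl groups, the methyl carbon C9 and the oxygen O3. H9 is one of the hydrogens on C9. O3 links C2 to the carbonyl carbon C7, and C7 also bears the carbonyl oxygen O4 and a ring nitrogen. The ring itself has five atoms, with a thiocarbonyl group, a carbonyl group and an exocyclic carbon-carbon double bond.

In kind, the step is a loss of isobutene from a tert-butyl carbamate.

Now we do the bookkeeping. O4-H9 forms, C2-O3 breaks and C9-H9 breaks. C2-C9 turns into a double bond, O3-C7 becomes a double bond, and C7-O4 drops to a single bond. In the product the former H9 sits on O4, and C7 stays on the ring nitrogen. That leaves us with open questions. How long are the three forming and breaking bonds at the saddle point? What bond orders do they have there, and what about the three bonds between heavy atoms? How high does the barrier lie, and where do the products lie?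

We take the lengths to begin with. In the reactant we read a C2-O3 distance of 1.48 Å in the path's first minimum and a C9-H9 distance of 1.09 Å at the reactant end of the path. At the saddle point the calculation has 1.44 Å for O4-H9 and 2.35 Å for C2-O3 and 1.24 Å for C9-H9 in the transition state. The optimised product has O4-H9 of length 0.98 Å at the path's product end.

A note before we go on: GFN2-xTB gave the bond orders, of Wiberg's kind. The saddle point shows a C2-O3 bond order of 0.10 in the transition structure and a C9-H9 bond order of 0.55. Beside these stands an O4-H9 bond order of 0.25.

What do we find around C7? The same structure has a C7-O4 bond order of 1.39 and an O3-C7 bond order of 1.58. Between the two carbons of the new double bond we find a C2-C9 bond order of 1.39.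

That brings us to the energies. Energies and structures were produced by OrbMol v2, which is a neural network potential. The potential was built to copy ωB97M-V in def2-TZVPD. Electronic energies were corrected by a small network taught on similar steps at the potential's target DFT level. For what comes next, the measure is gas-phase free energy (low modes after Grimme, at 298 K and 1 atm), from the path's first minimum. In the calculation this step has an activation barrier of 33.5 kcal/mol. And where do the products lie? The computed step comes with an 11.6 kcal/mol reaction energy, from one end of the path to the other, the products staying together as one complex. The path started from one starting conformer. Thermal terms stem from the uncorrected potential.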